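Let us put on the board what the forecaster could see: the two structures, the bonds that change and the question being asked. It could not see a single number from the calculation. We write the step out in full: `C/[C:8](c1cccc([N+](=O)[O-])c1)=[S+:6]\[O-:5].FC(F)(F)[C:4]#[CH:9]>>C[C@:8]1(c2cccc([N+](=O)[O-])c2)[S:6][O:5][CH:9]=[C:4]1C(F)(F)F`. The step drawn here, read from left to right, is a 1,3-dipolar cycloaddition of a sulfine (a thiocarbonyl oxide) to an alkyne. Partner A is `C/[C:8](=[S+:6]\[O-:5])c1cccc([N+](=O)[O-])c1`, which bears O5, S6 and C8, and partner B is `[CH:9]#[C:4]C(F)(F)F`, which bears C4 and C9.

Let us read the drawing atom by atom. In partner A, C8 carries a methyl group and a nitrophenyl ring. It is double-bonded to S6, and S6 is bonded to O5; the formal positive charge stands on S6 and the formal negative charge on O5. In partner B, C4 carries the trifluoromethyl group and is triple-bonded to C9, the terminal carbon with its hydrogen. Two new bonds form, C8-C4 and O5-C9. In the product the ring runs C8, S6, O5, C9, C4 and back to C8, five atoms in all. It has a double bond between C4 and C9, and single bonds from C8 to S6 and from S6 to O5.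

The forecaster reasoned that the nitrophenyl group would drain electron density from C8. It reasoned that this would make the carbon terminus a weaker nucleophile. The trifluoromethyl group should likewise leave the alkyne electron-poor, so the forecaster judged the two partners mismatched. The forecaster reasoned that a mismatched pair should give a poorly stabilized transition state, with a barrier above that of a well-matched dipole pair. It expected the doubly substituted C8 and the trifluoromethyl-bearing C4 to meet at a long distance. The oxygen end should reach the unhindered terminal C9 more readily, so the forecaster expected O5-C9 to be the shorter of the two contacts. The transition state as a whole should stand midway along the path, and both new bonds should still be long relative to their final values.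

Now we turn to the calculation and walk along the path. The path has a single stage. We keep the two new bonds in view and take them one at a time. How long are they at the saddle point? The optimised structure has C8-C4 measuring 2.39 Å at the transition state. The forecast of 2.38 Å for C8-C4 was 0.01 Å too short, which counts as a hit. At the oxygen terminus we find O5-C9 measuring 2.00 Å. The forecast of 2.05 Å for O5-C9 was 0.05 Å too long, which counts as a hit. For scale, we can set beside these the far end of the path, which has C8-C4 measuring 1.53 Å at the product end of the path and O5-C9 measuring 1.34 Å.

Lengths are one measure, and electron sharing between the atoms is another. Here bond orders are Wiberg bond orders in the IAO basis and charges are IAO charges, at B3LYP-D3(BJ)/def2-SVP. The two new bonds carry a C8-C4 bond order of 0.25 at the transition state and an O5-C9 bond order of 0.37. Inside the partners, the calculation has a C8-S6 bond order of 1.29, a C4-C9 bond order of 2.46 and an S6-O5 bond order of 1.12. How far along is each new bond? C8-C4 stands at 26% of its change in bond order, and O5-C9 stands at 31% of its change in bond order. On average the two forming bonds stand at 28% of their change in bond order, with a synchronicity of 0.90 at the transition state. On the place of the saddle point along the path, the blind forecast that the transition state would be central does not hold: this is an early transition state.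

Charge has moved between the partners as well: partner A has given up 0.07 e of charge at the transition state, and partner B has taken up 0.07 e of charge at the transition state. The orbitals of the two partners are the next thing on the board. Turning to the frontier levels, the gap from the HOMO of partner B to the LUMO of partner A at B3LYP-D3(BJ)/def2-SVP, 5.9 eV, is smaller than the gap from the HOMO of partner A to the LUMO of partner B at B3LYP-D3(BJ)/def2-SVP, 6.3 eV.

Then we ask what all this costs in energy. Unless something else is named, an energy here is an electronic energy at PBE0-D3(BJ)/def2-TZVP on geometries from B3LYP-D3(BJ)/def2-SVP in the gas phase, and a barrier is counted from the complex of the two partners. The step as a whole comes with a reaction energy of -49.1 kcal/mol in electronic energy between the minima at the two ends of the path at PBE0-D3(BJ)/def2-TZVP//B3LYP-D3(BJ)/def2-SVP in the gas phase. What about the climb? Starting from the separated molecules, the 11.9 kcal/mol of electronic energy to distort partner A, the 11.4 kcal/mol of electronic energy to distort partner B and the electronic interaction energy of -16.6 kcal/mol between them add up to the barrier of 6.7 kcal/mol in electronic energy above the separated molecules at B3LYP-D3(BJ)/def2-SVP in the gas phase. The height we set out to find is a barrier in electronic energy above the complex of the two partners at PBE0-D3(BJ)/def2-TZVP//B3LYP-D3(BJ)/def2-SVP in the gas phase that comes to 21.1 kcal/mol. The blind forecast of 26.0 kcal/mol for the barrier in electronic energy above the complex of the two partners at PBE0-D3(BJ)/def2-TZVP//B3LYP-D3(BJ)/def2-SVP in the gas phase was 4.9 kcal/mol too high.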